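Which groups sit on or next to the reacting atoms of `CC(C)[C:2](C)=[C:7]=O.COC(=O)[CH:4]=[O:5]>>COC(=O)[C@H:4]1[C@:2](C)(C(C)C)[C:7](=O)[O:5]1`?

As drawn, from left to right, this step is a [2+2] cycloaddition of a ketene with a carbonyl compound to a beta-lactone.

On the left, the ketene carries a methyl group and an isopropyl group on C2. C2 is doubly bonded to C7, and C7 in turn holds a doubly bonded oxygen that bears no label. The other molecule is an aldehyde. Its carbon, C4, carries one hydrogen and a methyl ester group, joined through the ester's carbonyl carbon, and O5 is the aldehyde oxygen.

What stands on the right? There is one molecule, the beta-lactone, with a four-membered ring of C2, C4, O5 and C7. C2 and C7 are the ketene's atoms; C4 and O5 are the aldehyde's. C7 is the carbonyl carbon of the lactone, and O5 is the ring oxygen.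

Which bonds are new, and which are gone? C2-C4 forms, and C7-O5 forms. C2-C7 drops to a single bond, and C4-O5 drops to a single bond.

What does the product carry that neither starting molecule has? C2 and C4 are stereocentres, each with four different substituents, and the drawing fixes the configuration of both.

Only the level of the energy changes: the geometries are those of B3LYP-D3(BJ)/def2-SVP; by reaction energy is meant the difference between the separate, relaxed molecules of the two sides; electronic energies in the gas phase are used throughout.

At M06-2X/def2-TZVP this step's reaction energy is -39.3 kcal/mol; at ωB97M-V/def2-TZVP it is -41.4 kcal/mol: a shift of -2.1 kcal/mol.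

In this class, with 383 steps counted, shifts run from -2.2 kcal/mol to -1.2 kcal/mol in eight cases of ten, with a median of -1.7 kcal/mol; this step is among those counted and lies inside that span.

Given a further step of the class, the estimate of the reaction energy at ωB97M-V/def2-TZVP is the value at M06-2X/def2-TZVP less 1.7 kcal/mol, give or take 0.5 kcal/mol (how far the span above reaches from its median); it is the shift's spread that the margin measures: how near either level comes to the true value is another matter.

On this step: -39.3 kcal/mol less 1.7 kcal/mol gives -41.0 kcal/mol; the calculation at ωB97M-V/def2-TZVP has -41.4 kcal/mol; the difference, 0.4 kcal/mol, is inside the margin.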